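The carbon-nitrogen bond of the amide is the part that moves, and your question was what it costs to turn it. Behind the energies and coordinates stands OrbMol v2, which is a neural network potential. Start with `c1cc(ccc1F)Nc1[c:5]([NH:2][C:3](=[O:6])[c:7]2[cH:1]cccc2)nc2c(n1)cccc2`, compound P. Its axis is C3-N2: C3 holds O6 and, through C7, a benzene ring, while N2 holds H2 and C5. That C5 belongs to a quinoxaline, a benzene ring fused to a ring with nitrogens, and the carbon beside C5 bears a fluorophenylamino group.

Now take `[NH:11]([C:10]([CH2:9]Oc1ccc(cc1)/C=C1\SC(=O)NC1=O)=[O:8])[c:13]1c(n(n(c1C)C)-c1ccccc1)=O`, compound Q. Its axis is C10-N11: C10 holds O8 and C9, a methylene carbon that leads through an ether oxygen to a benzene ring and on to a thiazolidinedione. N11 holds H11 and C13, a carbon of a pyrazolone ring, set between the ring carbonyl and a methyl-bearing carbon; the ring nitrogens carry a methyl group and a benzene ring.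

In each the step is a turn about the carbon-nitrogen bond of an N-aryl amide. At the axis the pair share a plan: each carbonyl carbon holds an oxygen, and each amide nitrogen holds a hydrogen and a ring carbon. They part in the remaining neighbours. The carbonyl carbon of compound P holds a ring atom, that of compound Q a methylene, and the ring on nitrogen is a quinoxaline in the first and a pyrazolone in the second.

The scale is gas-phase electronic energy, from the starting form. The turn in the first amide crosses a saddle point 8.8 kcal/mol above the start for compound P. A single starting conformer stands behind each barrier. End minus start of compound P is 0.8 kcal/mol, too little to call one the lower. Next, follow the atoms on nitrogen against the carbonyl oxygen. C5 and H2 of compound P trade places: C5 is on the side of O6 in the form it leaves, H2 in the form it reaches. The torsion O6-C3-N2-H2 of compound P goes from about -170° in the form it leaves to 80° at the transition state and to about 10° in the form it reaches. The torsion O6-C3-N2-C5 of compound P moves from about -5° through -63° at the saddle to about -150°. At the transition state C5 and H2 of compound P straddle the carbonyl plane and lean toward O6. Now read the axis and the nitrogen at its end. In the form it leaves C3-N2 of compound P is 1.38 Å, at the saddle point 1.45 Å, in the form it reaches 1.39 Å. In the form it leaves the total of the bond angles around N2 of compound P is 358°, at the saddle point about 350°, in the form it reaches 357°. Then move outward to the neighbours. N2-C5 of compound P turns as well on the way. The group joined through C3-C7 of compound P turns as well. The tilt about C3-C7, counted from flat, of compound P goes from about 40° in the form it leaves to about 0° in the transition state and to about 45° in the form it reaches. C3-C7 of compound P is 1.50 Å in the form it leaves, 1.49 Å at the saddle and 1.49 Å in the form it reaches. The potential approximates ωB97M-V in def2-TZVPD.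

The second amide meets a barrier of 15.3 kcal/mol for compound Q. The second minimum of compound Q sits 2.0 kcal/mol above the first. Its atoms make the same exchange around the carbonyl oxygen. C13 and H11 of compound Q trade places: C13 is on the side of O8 in the form it leaves, H11 in the form it reaches. C10-N11 of compound Q goes from 1.38 Å in the form it leaves to 1.46 Å in the transition structure and to 1.38 Å in the form it reaches. Its outer groups join in too. The group joined through C13-N11 of compound Q turns as well. C10-C9 of compound Q turns as well on the way.

Set the pair side by side. The barrier of compound Q is 6.5 kcal/mol higher than that of compound P. Picture the quinoxaline and the benzene ring of compound P beside the pyrazolone and the methylene of compound Q. These are different molecules, so a gap in barrier need not come from the axis alone. Read each path as a single route drawn through its saddle. Each molecule has one located saddle point here, and others may exist.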